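Two bonds have to be made in `Clc1cccc([N:2]=[N+:4]=[N-:5])c1.CS(=O)(=O)[C:9]#[N:8]>>CS(=O)(=O)[c:9]1[n:2](-c2cccc(Cl)c2)[n:4][n:5][n:8]1`: N2-C9 and N5-N8. The step drawn here, read from left to right, is a 1,3-dipolar cycloaddition of an organic azide to a cyano group. The azide, `Clc1cccc([N:2]=[N+:4]=[N-:5])c1`, is a chain of three nitrogens, N2, N4 and N5, attached through N2 to a benzene ring, and a chlorine stands on the ring carbon meta to that attachment. As drawn, N4 carries a formal positive charge and N5, the end of the chain, a formal negative charge. The other molecule, `CS(=O)(=O)[C:9]#[N:8]`, is methanesulfonyl cyanide: C9 is triply bonded to N8 and singly bonded to the sulfur of a methylsulfonyl group, in which that sulfur also bears two oxygens and a methyl group. The new bond N2-C9 joins the aryl-bearing nitrogen to the sulfonyl-bearing carbon, and N5-N8 joins the end of the azide chain to the cyano nitrogen. The product, `CS(=O)(=O)[c:9]1[n:2](-c2cccc(Cl)c2)[n:4][n:5][n:8]1`, is a tetrazole, a five-membered ring of one carbon and four nitrogens: C9, N2, N4, N5 and N8. The adjacent ring atoms C9 and N2 bear the sulfonyl group and the chlorophenyl ring. C9-N8, a triple bond in the cyano group, is a bond of this ring. C9 has two neighbours in the cyanide and three in the product, and N2 has two in the azide and three in the product. The drawn product has no formal charge on any atom. Every barrier is taken from the separated molecules; a solvent model enters by single points alone, on the geometries optimised in the gas phase; one level serves throughout, B3LYP-D3(BJ)/def2-SVP, and the energies are electronic. This step's barrier stands at 11.9 kcal/mol in a conductor-like polarizable continuum model of acetonitrile and at 10.0 kcal/mol in the SMD (solvation model based on density) continuum model of acetonitrile; the shift with the change of model is -1.9 kcal/mol. Among the steps counted for the class, 31 in all, a median shift of -1.6 kcal/mol is found, and a span of -1.9 kcal/mol to -1.2 kcal/mol for eight of ten; this step, itself counted, lies at the lower edge of that span. With a further step of the class in view, the class's rule gives that step's barrier in the SMD model of acetonitrile as the one in the conductor-like model of acetonitrile less 1.6 kcal/mol, the margin being 0.4 kcal/mol (so far does the span reach from its median); the margin takes up the spread of the shift: how near a continuum model comes to a real solvent is another matter. On the present step 11.9 kcal/mol less 1.6 kcal/mol comes out at 10.3 kcal/mol, and the calculation in the SMD model of acetonitrile has 10.0 kcal/mol, a distance of 0.3 kcal/mol, inside the margin; the barrier in the conductor-like model of acetonitrile, left as it is, lies 1.9 kcal/mol from the value computed in the SMD model of acetonitrile. On the same geometries the more reliable ωB97M-V/def2-TZVP puts this step's gas-phase barrier 8.1 kcal/mol higher than B3LYP-D3(BJ)/def2-SVP does.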